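Look first at the two partners as drawn. In `[CH2:5]=[CH:9]C` the double bond joins C9, which carries a methyl group, to the methylene end C5. In `[CH3:7][CH2:6][NH:4]CN` the nitrogen N4 carries the hydrogen H4, an aminomethyl group and an ethyl group, with C6 as its methylene carbon and C7 as its methyl carbon.

Here is the step you are going to follow: `C[CH:9]=[CH2:5].NC[NH:4][CH2:6][CH3:7]>>NC[N:4]=[CH2:6].C[CH:9]([CH3:5])[CH3:7]`. What has to happen? H4 passes from N4 to C5, and C7 passes from C6 to C9. Two bonds form, C5-H4 and C9-C7, and two break, H4-N4 and C7-C6. C6-N4 rises to a double bond, and C9-C5 drops to a single bond. At the transition state the reacting atoms form a ring of six atoms.

What would you expect from the structures alone? The forecaster reasoned that a saturated carbon such as C7 would have to be partly bonded to C6 and C9 at once, with poor orbital overlap. It expected a very high barrier from that. The forecaster reasoned that the transfer of H4 would be easier than that of C7, so the H4-N4 bond should weaken before C7-C6 breaks. It expected the transition state to sit near the middle of the path, since the barrier should be very high and the reaction nearly thermoneutral. It expected the path through its single transition state to run in two stages, since the two transfers should be out of step.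

Now walk along the path with the calculation. Barriers are counted from the complex of the two partners; unless something else is named they are given in electronic energy, in the gas phase, at B3LYP-D3(BJ)/def2-SVP. By bond order is meant the Wiberg bond order in the IAO basis, by charge the IAO charge.

Keep your eye on H4 and on C7. At 26% of the stretch of the path in which the bonds change the electronic energy at B3LYP-D3(BJ)/def2-SVP in the gas phase is 69.3 kcal/mol above the complex of the two partners, with C5-H4 at 1.77 Å (bond order 0.08), C9-C7 at 2.46 Å (0.10), H4-N4 at 1.04 Å (0.82), C7-C6 at 2.17 Å (0.72).

Where does the transition state lie? The transition state lies at 47% of the stretch of the path in which the bonds change. The blind forecast that the transition state would be central holds: judged by how far the bond changes have come at the transition state, 49% on average (under 40% early, over 60% late), the transition state is central; the per cent of the stretch says where it lies on the way, which is another measure.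

How high is it? The climb comes out as a barrier of 96.9 kcal/mol in electronic energy above the complex of the two partners at ωB97M-V/def2-TZVP//B3LYP-D3(BJ)/def2-SVP in the gas phase. Along the path itself the calculation gives a barrier of 88.3 kcal/mol in electronic energy above the complex of the two partners at B3LYP-D3(BJ)/def2-SVP in the gas phase. The blind forecast of 70.0 kcal/mol for the barrier in electronic energy above the complex of the two partners at B3LYP-D3(BJ)/def2-SVP in the gas phase was 18.3 kcal/mol too low.

Do the bonds change together or one after the other? The blind forecast that the path would run in two stages does not hold: along the path the bonds change in one stage.

Take the two bonds that break. H4-N4 reaches half of its change at 49% of the stretch of the path in which the bonds change, and C7-C6 reaches half of its change at 41% of that stretch. On the sequence of these two, the blind forecast that H4-N4 would change before C7-C6 along the path has the numbers leaning against it: they put C7-C6 ahead, though not by enough on every measure for a firm call.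

Go on along the path and look once more at H4 and C7. At 49% of the stretch of the path in which the bonds change the electronic energy at B3LYP-D3(BJ)/def2-SVP in the gas phase is 88.0 kcal/mol above the complex of the two partners, with C5-H4 at 1.35 Å (bond order 0.44), C9-C7 at 2.28 Å (0.51), H4-N4 at 1.27 Å (0.45), C7-C6 at 2.35 Å (0.32).

The point at 49% of that stretch is not the path's end: its energy stands 94.6 kcal/mol above the minimum at the product end of the path. The step has a reaction energy in electronic energy between the minima at the two ends of the path at B3LYP-D3(BJ)/def2-SVP in the gas phase that comes to -6.6 kcal/mol. At this level and between these minima, the step runs further downhill than the nearly thermoneutral reaction that the forecaster expected.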